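What could the forecaster see, and what could it not? The reaction as drawn was open to it: `COC(=O)[N-:3][N+:1](C)=[CH2:5].Fc1c(F)c(F)c([C:2]#[CH:8])c(F)c1F>>COC(=O)[N:3]1[N:1](C)[CH2:5][CH:8]=[C:2]1c1c(F)c(F)c(F)c(F)c1F`. It also saw which bonds change, along with the level and the medium, and it saw no number of the calculation.

The step drawn here, read from left to right, is a 1,3-dipolar cycloaddition of an azomethine imine to an alkyne.

Partner A is `[CH2:5]=[N+:1](C)[N-:3]C(=O)OC`, which bears N1, N3 and C5, and partner B is `[CH:8]#[C:2]c1c(F)c(F)c(F)c(F)c1F`, which bears C2 and C8.

What can anyone read off the drawing? C5 is the methylene end of partner A, bonded to N1. N3 carries the ester group, and N1 carries a methyl group. C8 is the terminal alkyne carbon, and C2 bears the pentafluorophenyl ring. C5-C8 forms, N3-C2 forms, C5-N1 drops to a single bond, and the triple bond C8-C2 ends as a double bond. The product holds a five-membered ring.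

What might be reasoned from that much? The forecaster reasoned that the ester group on N3 would pull the negative charge of the dipole into its carbonyl. That should dull N3 as a nucleophile and should leave C5 with a large share of the high-lying dipole orbital. The forecaster argued that the pentafluorophenyl ring would draw electron density out of the triple bond and would leave C8 as the more electrophilic end. Both effects should push the same way, and that would put C5-C8 ahead of N3-C2 at the transition state, with C5-C8 clearly the shorter of the two. The forecaster thought that the ester group would also stabilise the dipole while the ring would activate the alkyne. It judged the electronic match decent and nothing exceptional, and it reasoned that the barrier should rest on that match. The forecaster concluded that the transition state would be central.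

Each of these claims needs its own number, and the geometry comes first. How long are the two forming bonds at the saddle point? The optimised structure has C5-C8 at 2.08 Å at the transition state. The forecast of 2.20 Å for C5-C8 turned out 0.12 Å too long, which counts as a hit.

And the bond between the nitrogen and the aryl-bearing carbon? The same structure has N3-C2 at 2.61 Å. The forecast of 2.60 Å for N3-C2 turned out 0.01 Å too short, which counts as a hit.

A length needs a yardstick. The product end of the path has C5-C8 at 1.51 Å at the product end of the path and N3-C2 at 1.42 Å.

How much bond is there at the saddle-point distances? By bond order is meant the Wiberg bond order in the IAO basis, by charge the IAO charge, at B3LYP-D3(BJ)/def2-SVP. The calculation finds C5-C8 with a bond order of 0.39 at the transition state and N3-C2 with a bond order of 0.14. Beside them stand C5-N1 with a bond order of 1.36 and C8-C2 with a bond order of 2.47.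

How far does that carry each new bond toward its final value? C5-C8 has covered 38% of the way to its product bond order, and N3-C2 has covered 14% of the way to its product bond order. On average the two forming bonds stand at 26% of their change in bond order.

Where on the path, then, does the saddle point stand? The blind forecast that the transition state would be central does not hold: the transition state is early.

Has charge moved between the partners by this point? Partner A has given up 0.06 e of charge at the transition state, and partner B has taken up 0.06 e of charge at the transition state.

What remains to be known is the price of reaching this geometry. Unless something else is named, barriers are counted from the complex of the two partners and given in free energy (harmonic, 1 atm), in the gas phase, at ωB97M-V/def2-TZVP//B3LYP-D3(BJ)/def2-SVP. The deformation of the dipole takes 11.5 kcal/mol of electronic energy to distort partner A into its transition-state shape at B3LYP-D3(BJ)/def2-SVP in the gas phase. The alkyne side asks 7.9 kcal/mol of electronic energy to distort partner B into its transition-state shape at B3LYP-D3(BJ)/def2-SVP in the gas phase. Set against these stands an electronic interaction energy of -21.9 kcal/mol between the two distorted partners at the transition state at B3LYP-D3(BJ)/def2-SVP in the gas phase.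

What does the whole step come to? The two ends of the path are separated by a -47.2 kcal/mol reaction energy in free energy (harmonic, 1 atm) between the minima at the two ends of the path at ωB97M-V/def2-TZVP//B3LYP-D3(BJ)/def2-SVP in the gas phase.

How high, finally, is the barrier itself, and how much does its value depend on the method? On the geometries optimised at B3LYP-D3(BJ)/def2-SVP, the saddle point's and those of the minima on both sides, the barrier in free energy (harmonic, 1 atm) above the complex of the two partners in the gas phase comes to 13.4 kcal/mol at B3LYP-D3(BJ)/def2-SVP, 14.9 kcal/mol at M06-2X/6-31G(d), 16.9 kcal/mol at M06-2X/def2-TZVP, 16.2 kcal/mol at ωB97X-D/def2-SVP and 17.1 kcal/mol at ωB97M-V/def2-TZVP. The blind forecast of 21.0 kcal/mol for the barrier in free energy (harmonic, 1 atm) above the complex of the two partners at ωB97M-V/def2-TZVP//B3LYP-D3(BJ)/def2-SVP in the gas phase turned out 3.9 kcal/mol too high.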